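`C[Si](C)(C)C[C:7]1=[CH:5][CH2:9][S:1][CH:3]=[CH:2]1`

Notes to self, the sulfur ring step. A trimethylsilylmethyl group sits on C7, and that is the one substituent on the ring. C9, the saturated ring carbon bonded to S1, bears two hydrogens, while C2, C3 and C5 each bear one. The step as drawn: `C[Si](C)(C)C[C:7]1=[CH:5][CH2:9][S:1][CH:3]=[CH:2]1>>C[Si](C)(C)C/[C:7]([CH:5]=[CH2:9])=[CH:2]/[CH:3]=[S:1]`. The step drawn here, read from left to right, is a six-electron ring opening of a 2H-thiopyran, in which the bond from sulfur to the saturated ring carbon breaks, to an open-chain thiocarbonyl compound with a cis middle double bond.

The left side, `C[Si](C)(C)C[C:7]1=[CH:5][CH2:9][S:1][CH:3]=[CH:2]1`, is a six-membered ring of five carbons and one sulfur, with two carbon-carbon double bonds in it. The right side, `[CH2:9]=[CH:5]/[C:7](=[CH:2]\[CH:3]=[S:1])C[Si](C)(C)C`, has no ring: it is an open chain with three double bonds, and both S1 and C9 are now chain ends.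

S1-C9 breaks, and that is the only sigma bond lost. No pair of atoms gains a bond it lacked on the left, which leaves the rest of the change in the bond orders along the chain. S1-C3 rises to a double bond. C9-C5 rises to a double bond. C7-C2 rises to a double bond. C5-C7 drops to a single bond, and C2-C3 drops to a single bond.

C9 is now the methylene end of a vinyl group on C7. S1 is now the sulfur of a thioaldehyde end, with C3 keeping its one hydrogen. C7 bears the trimethylsilylmethyl group on the new C7-C2 double bond.

The class is one in which one molecule becomes another; a single level serves throughout, B3LYP-D3(BJ)/def2-SVP in the gas phase, for geometries and harmonic frequencies too; a reaction energy here is the product side's energy less the reactant side's, taken between the reactant and the product, each at its lowest located minimum; free energies are for ideal gases at 298.15 K, each species at 1 atm. This step's reaction energy: 12.5 kcal/mol in electronic energy, 10.9 kcal/mol in free energy; the correction is -1.6 kcal/mol. -1.5 kcal/mol is the entropy term by itself: with the count of molecules unchanged, translation carries over and rotation nearly so; the remaining -0.1 kcal/mol of the correction comes from zero-point energy and thermal enthalpy. Class aside, over 14,077 computed steps in which one molecule becomes another, none larger than 26 non-hydrogen atoms, the corrections have their median at 0.0 kcal/mol; -1.7 kcal/mol to +2.8 kcal/mol holds four in five; for any such step of a class not counted here the electronic reaction energy stands as the estimate; margin 2.8 kcal/mol. Among 290 counted steps of this class the median correction is -2.8 kcal/mol; -3.5 kcal/mol to -2.0 kcal/mol holds four in five; the step told here stands over that range. Knowing the class sharpens the estimate: take 2.8 kcal/mol off the electronic reaction energy of a further step to reach the one in free energy, margin 0.8 kcal/mol, as far as that range reaches from the median; neither margin says how accurate a reaction energy is at this level: each measures the spread of the correction. This step by the coarser rule: 12.5 kcal/mol unchanged, against 10.9 kcal/mol from the calculation, a gap of 1.6 kcal/mol, inside that rule's margin of 2.8 kcal/mol. Worked with the class's median, 12.5 kcal/mol less 2.8 kcal/mol comes to 9.7 kcal/mol, 1.2 kcal/mol from the computed 10.9 kcal/mol, outside the class's margin of 0.8 kcal/mol; on this step the class's rule is the closer of the two.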